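`Br[C:4]([CH:5]=[CH2:3])=[CH2:7].C[Si](C)(C)OC[CH:1]=[O:6]`

The bonds to make are C7-C1 and C3-O6, in `Br[C:4]([CH:5]=[CH2:3])=[CH2:7].C[Si](C)(C)OC[CH:1]=[O:6]>>C[Si](C)(C)OC[C@@H:1]1[CH2:7][C:4](Br)=[CH:5][CH2:3][O:6]1`. C1-O6 drops to a single bond, and so do C7-C4 and C5-C3, while C4-C5 rises to a double bond. As drawn, from left to right, this step is a hetero-Diels-Alder reaction of a diene with a heterodienophile. The bromine stays on C4, the trimethylsilyloxymethyl group stays on C1, and the product carries a six-membered ring of O6, C1, C7, C4, C5 and C3. At the transition state the reacting atoms form a ring of six atoms, endo.

Open points for my later self: how high is this saddle point, and which number does "the barrier" refer to? How far does that number move when the kind of energy is swapped, when the same geometries go to another level, when a continuum comes in?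

A reference comes before any number. What follows is electronic energy at ωB97M-V/def2-TZVP on geometries from B3LYP-D3(BJ)/def2-SVP in the gas phase, with each barrier counted from the separated molecules, wherever nothing else is named. The climb to the saddle point comes out as a 21.1 kcal/mol barrier above the separated molecules, in electronic energy at ωB97M-V/def2-TZVP//B3LYP-D3(BJ)/def2-SVP in the gas phase.

Now the kinds of energy, starting from that bare electronic number. Zero-point energy gives a 23.5 kcal/mol barrier above the separated molecules, in electronic energy with zero-point energy at ωB97M-V/def2-TZVP//B3LYP-D3(BJ)/def2-SVP in the gas phase. Enthalpy comes in at a 22.5 kcal/mol barrier above the separated molecules, in enthalpy at ωB97M-V/def2-TZVP//B3LYP-D3(BJ)/def2-SVP in the gas phase. Free energy is the next kind, and here the calculation has a 38.4 kcal/mol barrier above the separated molecules, in free energy (harmonic, 1 atm) at ωB97M-V/def2-TZVP//B3LYP-D3(BJ)/def2-SVP in the gas phase. Swapping the treatment of the low modes brings a 38.8 kcal/mol barrier above the separated molecules, in free energy (low modes after Grimme, 1 atm) at ωB97M-V/def2-TZVP//B3LYP-D3(BJ)/def2-SVP in the gas phase. The standard state of a free energy is the reference at which each species is counted, and for dissolved species that reference is a fixed concentration in place of a fixed pressure. Moving to that reference gives a 36.5 kcal/mol barrier above the separated molecules, in free energy (harmonic, 1 M) at ωB97M-V/def2-TZVP//B3LYP-D3(BJ)/def2-SVP in the gas phase, and with the other low-mode treatment a 36.9 kcal/mol barrier above the separated molecules, in free energy (low modes after Grimme, 1 M) at ωB97M-V/def2-TZVP//B3LYP-D3(BJ)/def2-SVP in the gas phase.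

Next the level, with the same structures throughout. What does each method give? With the saddle point and the minima on both sides kept as optimised at B3LYP-D3(BJ)/def2-SVP, the barrier in electronic energy above the separated molecules in the gas phase comes to 14.3 kcal/mol at B3LYP-D3(BJ)/def2-SVP, 24.9 kcal/mol at B3LYP/6-31G(d), 18.5 kcal/mol at ωB97X-D/def2-SVP, 22.5 kcal/mol at ωB97X-D/def2-TZVP and 21.1 kcal/mol at ωB97M-V/def2-TZVP. Each shift against the geometry's own level goes in my notes too. With B3LYP-D3(BJ)/def2-SVP as the reference, B3LYP/6-31G(d)//B3LYP-D3(BJ)/def2-SVP gives a barrier, counted from the separated molecules, that is 10.6 kcal/mol higher, in electronic energy in the gas phase. Next, with B3LYP-D3(BJ)/def2-SVP as the reference, ωB97X-D/def2-SVP//B3LYP-D3(BJ)/def2-SVP gives a barrier, counted from the separated molecules, that is 4.2 kcal/mol higher, in electronic energy in the gas phase. Then, with B3LYP-D3(BJ)/def2-SVP as the reference, ωB97X-D/def2-TZVP//B3LYP-D3(BJ)/def2-SVP gives a barrier, counted from the separated molecules, that is 8.2 kcal/mol higher, in electronic energy in the gas phase.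

Continuum solvent comes last. At B3LYP-D3(BJ)/def2-SVP, in electronic energy, a conductor-like polarizable continuum model of acetonitrile in place of the gas phase raises the barrier, counted from the separated molecules, by 1.9 kcal/mol. Next, at B3LYP-D3(BJ)/def2-SVP, in electronic energy, the SMD (solvation model based on density) continuum model of acetonitrile in place of the gas phase raises the barrier, counted from the separated molecules, by 1.6 kcal/mol. For the second solvent, at B3LYP-D3(BJ)/def2-SVP, in electronic energy, the SMD (solvation model based on density) continuum model of toluene in place of the gas phase raises the barrier, counted from the separated molecules, by 1.2 kcal/mol.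

Where does the step lead? The step shows a -23.6 kcal/mol reaction energy between the minima at the two ends of the path, in electronic energy at B3LYP-D3(BJ)/def2-SVP in the gas phase. It also has a -25.0 kcal/mol reaction energy between the minima at the two ends of the path, in electronic energy at ωB97M-V/def2-TZVP//B3LYP-D3(BJ)/def2-SVP in the gas phase.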